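Start with what the drawing of `[CH3:4][n:10]1[cH:9][cH:8][c:1](N)[cH:2]1` offers. It is a five-membered ring whose nitrogen, N10, carries a methyl group, C4 with H4 among its hydrogens. Next to N10 in the ring sit C9 on one side and C2 on the other, each bearing a hydrogen. C1 carries the amino group and lies between C2 and C8. In the product `[CH2-:4][N+:10]1=[CH:2][C:1](N)=[CH:8][CH2:9]1` the hydrogen H4 has left the methyl carbon and stands on C9. With labels the step is `N[c:1]1[cH:8][cH:9][n:10]([CH3:4])[cH:2]1>>N[C:1]1=[CH:8][CH2:9][N+:10]([CH2-:4])=[CH:2]1`.

Which bonds have to change for that? C4-H4 breaks and C9-H4 forms. C9 then holds two hydrogens, and C9-C8 and C1-C2 drop to single bonds, while C8-C1 and C2-N10 rise to double bonds. As drawn, N10 now bears a positive formal charge and C4 a negative one. At the saddle point H4 is passed across N10, so C4, H4, C9 and N10 make a ring of four atoms there, and the shift of the double bond toward C8-C1 lies outside that ring.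

What has to be known before any barrier can be quoted? The kind of energy, the starting point and the level at which the geometries were found. Here is the convention: what follows is electronic energy at B3LYP-D3(BJ)/def2-SVP in the gas phase wherever nothing else is named, with each barrier counted from the minimum at the reactant end of the path.

How high does the saddle point lie above the starting pyrrole? For the hydrogen shift the optimisation yields a barrier of 90.8 kcal/mol in electronic energy above the minimum at the reactant end of the path at B3LYP-D3(BJ)/def2-SVP in the gas phase. A sceptic asks at once what another level makes of the same stationary points. The first single-point calculation returns a barrier of 96.5 kcal/mol in electronic energy above the minimum at the reactant end of the path at M06-2X/def2-TZVP//B3LYP-D3(BJ)/def2-SVP in the gas phase. The second returns a barrier of 95.3 kcal/mol in electronic energy above the minimum at the reactant end of the path at ωB97M-V/def2-TZVP//B3LYP-D3(BJ)/def2-SVP in the gas phase.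

And where does the product end of the path lie? At the geometry's own level the step has a reaction energy in electronic energy between the minima at the two ends of the path at B3LYP-D3(BJ)/def2-SVP in the gas phase that comes to 41.1 kcal/mol. The next level in line finds a reaction energy in electronic energy between the minima at the two ends of the path at M06-2X/def2-TZVP//B3LYP-D3(BJ)/def2-SVP in the gas phase that comes to 44.5 kcal/mol. The remaining one finds a reaction energy in electronic energy between the minima at the two ends of the path at ωB97M-V/def2-TZVP//B3LYP-D3(BJ)/def2-SVP in the gas phase that comes to 45.3 kcal/mol.

How far, then, does each barrier stand from that of the geometry's own level? In the calculation, going from B3LYP-D3(BJ)/def2-SVP to M06-2X/def2-TZVP//B3LYP-D3(BJ)/def2-SVP, in electronic energy in the gas phase, raises the barrier, counted from the minimum at the reactant end of the path, by 5.7 kcal/mol. For the other level, going from B3LYP-D3(BJ)/def2-SVP to ωB97M-V/def2-TZVP//B3LYP-D3(BJ)/def2-SVP, in electronic energy in the gas phase, raises the barrier, counted from the minimum at the reactant end of the path, by 4.5 kcal/mol.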